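What does the step `CC(C)C[C:2]([CH2:7][B:6](C)C)=[O:5]>>CC(C)C[C:2](=[CH2:7])[O:5][B:6](C)C` do to its atoms, and how high is its barrier?

The bond B6-O5 has to form and the bond B6-C7 has to break. The step drawn here, read from left to right, is a 1,3-shift of boron from carbon to oxygen in an alpha-boryl ketone. Take the left side atom by atom. C2 is the carbonyl carbon of the ketone: it carries a double bond to O5, a single bond to C7 and an isobutyl group, whose methylene end is attached to C2 and whose branch point bears two methyl groups. C7 is a methylene carbon with two hydrogens, bonded to both C2 and B6. B6 is three-coordinate: it bears C7 and two methyl groups. O5 carries one double bond, to C2, and nothing else. Neither molecule as drawn has a ring, neither has a formal charge, and the two are isomers. The isobutyl group stays on C2 through the step, and the two methyl groups stay on B6. B6 starts at one end of the chain O5, C2, C7 and ends at the other. On the right side, C7-C2 rises to a double bond and C2-O5 drops to a single bond. C7 is now a methylene end with its two hydrogens and no boron. O5 now links C2 to B6, and B6 bears O5 and its two methyl groups.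

Counted from the reactant at its lowest located minimum: electronic energies, gas phase, geometries from B3LYP-D3(BJ)/def2-SVP throughout. This step's barrier is 9.0 kcal/mol at M06-2X/def2-TZVP and 9.1 kcal/mol at ωB97M-V/def2-TZVP: it moves by +0.1 kcal/mol. Over 50 steps of the class, computed alike, that change has a median of +0.5 kcal/mol; its middle eight tenths run from +0.1 kcal/mol to +1.0 kcal/mol: this step lies at the lower edge of that span. Between M06-2X/def2-TZVP and ωB97M-V/def2-TZVP the class's median move is small, +0.5 kcal/mol: on a next step of this class computed alike it is the allowance that counts: 0.5 kcal/mol around the barrier at M06-2X/def2-TZVP with the median added, as in eight of ten or more of these steps. For this step too the sum came within the allowance: 9.5 kcal/mol, 0.4 kcal/mol from its barrier at ωB97M-V/def2-TZVP; taken as it is, the barrier at M06-2X/def2-TZVP misses that at ωB97M-V/def2-TZVP by 0.1 kcal/mol; this step is one of the 50 steps counted.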